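`C[C:9]#[N+:6][CH2-:1].CC(=O)[C:8]#[CH:2]`

Which bonds have to be made and which have to be broken among C1, C2, C8, C9 and N6 can be read from the reaction as drawn: `C[C:9]#[N+:6][CH2-:1].CC(=O)[C:8]#[CH:2]>>CC(=O)[C:8]1=[CH:2][C:9](C)=[N:6][CH2:1]1`. As drawn, from left to right, this step is a 1,3-dipolar cycloaddition of a nitrile ylide to an alkyne. Two bonds form: C9-C2 and C1-C8. Neither molecule loses an atom. C9-N6, a triple bond on the reactant side, is a double bond in the product, and C2-C8, also triple on the reactant side, is a double bond there as well. The nitrile ylide is the chain C9, N6, C1, with a formal positive charge on N6 and a formal negative charge on C1; C9 bears a methyl group and C1 two hydrogens. The alkyne is terminal: C2 bears one hydrogen and C8 an acetyl group. The product is an uncharged ring of five atoms, in which the methylene carbon C1 lies between N6 and C8. Electronic energies in the gas phase are used throughout; the geometries come from B3LYP-D3(BJ)/def2-SVP and stay the same at both levels; each reaction energy is taken between the separate, relaxed molecules of the two sides. From B3LYP-D3(BJ)/def2-SVP to ωB97M-V/def2-TZVP this step's reaction energy goes from -99.0 kcal/mol to -101.7 kcal/mol: the reaction energy shifts by -2.7 kcal/mol. In this class, with 296 steps counted, the same change of level shifts the reaction energy by -2.9 kcal/mol in the median, by -4.5 kcal/mol to -2.2 kcal/mol in eight of ten; this step is among those counted and lies inside that span. As to a further step of the class, take 2.9 kcal/mol off the value at B3LYP-D3(BJ)/def2-SVP, and the result estimates that step's reaction energy at ωB97M-V/def2-TZVP, with a margin of 1.6 kcal/mol (how far that span reaches from its median); the margin tells how well the one level can stand in for the other in this class, not how accurate either is. For this step the rule yields -99.0 kcal/mol less 2.9 kcal/mol, that is -101.9 kcal/mol; the value computed at ωB97M-V/def2-TZVP is -101.7 kcal/mol; the difference, 0.2 kcal/mol, is inside the margin.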